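The question is how high the barrier of `CC(C)(C)[C:6]#[CH:1].C[B:8](Cl)[Cl:3]>>CC(C)(C)/[C:6](=[CH:1]/[B:8](C)Cl)[Cl:3]` lies and how far that number differs from one level of theory to another.

Two bonds have to form, C1-B8 and C6-Cl3, and one has to break, B8-Cl3. C1-C6 is drawn as a triple bond on the left and as a double bond on the right. C1 carries the hydrogen and C6 carries the tert-butyl group. B8 starts with a methyl group and two chlorines, one of them Cl3, and ends with the methyl group and one chlorine. As drawn, from left to right, this step is a haloboration of an alkyne, boron and the halogen adding to one side over four centres.

The saddle point and the minima on both sides were optimised at B3LYP-D3(BJ)/def2-SVP, in the gas phase. Every other level named below is a single point on those structures. Three things are open. How high is the saddle point at the level of the optimisation? What is the reaction energy at each level? Which way, and by how much, does the barrier at each other level differ from the first one?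

Unless something else is named, barriers are counted from the separated molecules and given in electronic energy, in the gas phase, at B3LYP-D3(BJ)/def2-SVP. The calculation gives a barrier of 7.3 kcal/mol in electronic energy above the separated molecules at B3LYP-D3(BJ)/def2-SVP in the gas phase. Beside it stands a reaction energy that comes to -20.7 kcal/mol in electronic energy between the separate, relaxed molecules of the two sides at B3LYP-D3(BJ)/def2-SVP in the gas phase.

The first other level keeps the basis set of the optimisation and takes another functional, PBE0-D3(BJ)/def2-SVP. Its saddle point carries a barrier of 4.4 kcal/mol in electronic energy above the separated molecules at PBE0-D3(BJ)/def2-SVP//B3LYP-D3(BJ)/def2-SVP in the gas phase. For the two sides of the step it has a reaction energy that comes to -24.1 kcal/mol in electronic energy between the separate, relaxed molecules of the two sides at PBE0-D3(BJ)/def2-SVP//B3LYP-D3(BJ)/def2-SVP in the gas phase. With B3LYP-D3(BJ)/def2-SVP as the reference, PBE0-D3(BJ)/def2-SVP//B3LYP-D3(BJ)/def2-SVP gives a barrier, counted from the separated molecules, that is 2.9 kcal/mol lower, in electronic energy in the gas phase.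

The second keeps the functional of the optimisation and takes another basis set, B3LYP-D3(BJ)/def2-TZVP. This single point yields a barrier of 11.0 kcal/mol in electronic energy above the separated molecules at B3LYP-D3(BJ)/def2-TZVP//B3LYP-D3(BJ)/def2-SVP in the gas phase. The two sides then stand at a reaction energy that comes to -16.8 kcal/mol in electronic energy between the separate, relaxed molecules of the two sides at B3LYP-D3(BJ)/def2-TZVP//B3LYP-D3(BJ)/def2-SVP in the gas phase. With B3LYP-D3(BJ)/def2-SVP as the reference, B3LYP-D3(BJ)/def2-TZVP//B3LYP-D3(BJ)/def2-SVP gives a barrier, counted from the separated molecules, that is 3.7 kcal/mol higher, in electronic energy in the gas phase.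

Three levels remain, and their names share one basis set. The first of them is B3LYP-D3(BJ)/6-31G(d). Here the saddle point has a barrier of 5.7 kcal/mol in electronic energy above the separated molecules at B3LYP-D3(BJ)/6-31G(d)//B3LYP-D3(BJ)/def2-SVP in the gas phase. The step as a whole has a reaction energy that comes to -21.7 kcal/mol in electronic energy between the separate, relaxed molecules of the two sides at B3LYP-D3(BJ)/6-31G(d)//B3LYP-D3(BJ)/def2-SVP in the gas phase. With B3LYP-D3(BJ)/def2-SVP as the reference, B3LYP-D3(BJ)/6-31G(d)//B3LYP-D3(BJ)/def2-SVP gives a barrier, counted from the separated molecules, that is 1.6 kcal/mol lower, in electronic energy in the gas phase.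

Next in the series is B3LYP/6-31G(d). Its saddle point comes with a barrier of 13.7 kcal/mol in electronic energy above the separated molecules at B3LYP/6-31G(d)//B3LYP-D3(BJ)/def2-SVP in the gas phase. The whole step comes with a reaction energy that comes to -14.2 kcal/mol in electronic energy between the separate, relaxed molecules of the two sides at B3LYP/6-31G(d)//B3LYP-D3(BJ)/def2-SVP in the gas phase. With B3LYP-D3(BJ)/def2-SVP as the reference, B3LYP/6-31G(d)//B3LYP-D3(BJ)/def2-SVP gives a barrier, counted from the separated molecules, that is 6.4 kcal/mol higher, in electronic energy in the gas phase.

The series closes with M06-2X/6-31G(d). The same saddle point now has a barrier of 9.9 kcal/mol in electronic energy above the separated molecules at M06-2X/6-31G(d)//B3LYP-D3(BJ)/def2-SVP in the gas phase. For the step there is a reaction energy that comes to -19.5 kcal/mol in electronic energy between the separate, relaxed molecules of the two sides at M06-2X/6-31G(d)//B3LYP-D3(BJ)/def2-SVP in the gas phase. With B3LYP-D3(BJ)/def2-SVP as the reference, M06-2X/6-31G(d)//B3LYP-D3(BJ)/def2-SVP gives a barrier, counted from the separated molecules, that is 2.6 kcal/mol higher, in electronic energy in the gas phase.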